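Study notes, one step to remember: `CC(C)C[C@:10](C(C)C)([C:3](=[O:9])[O-:8])[N+:2](=[O:1])[O-:6]>>CC(C)C/[C:10](C(C)C)=[N+:2](/[O-:1])[O-:6].[C:3](=[O:9])=[O:8]`.

On seeing these structures the forecaster thought of the nitro group on C10 as the group that would make the step possible. It reasoned that the electron pair of the breaking bond would stay with C10 and would avoid sitting there as a free carbanion. The forecaster expected that pair to spread across N2 onto O1 and O6 as the bond stretched. The forecaster argued that the step would be prohibitively uphill without the nitro group.

C10 carries an isobutyl group, an isopropyl group, the nitro group and the carboxylate. The forecaster reasoned that flattening C10 toward a trigonal carbon would push the reactant up and the barrier down. It judged that the weak electron release of the alkyl groups would count for little against the nitro group. It expected the surrounding dielectric to favour the localized carboxylate of the reactant a little, and that this would add slightly to the barrier. The forecaster concluded that the step would be thermally accessible but would still have a real cost.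

For the geometry, the forecaster reasoned that the carboxylate would have to be on its way to linear carbon dioxide before the charge had moved over completely. It inferred a clearly stretched C3-C10 at the saddle point. The forecaster pictured C10 as only partly flat there and judged the transition state central.

Now the calculation. As drawn, from left to right, this step is a loss of carbon dioxide from a nitroacetate anion. On the shape of the path, the path has a single stage. The transition state carries a single imaginary frequency of 333i cm-1.

Start with the length of the bond that breaks. The path opens with a C3-C10 distance of 1.62 Å at the reactant end of the path. The optimised transition state has a C3-C10 distance of 2.28 Å at the transition state. The forecast of 2.15 Å for C3-C10 came out 0.13 Å too short, which counts as a hit.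

Next, the electrons. By bond order is meant the Wiberg bond order in the IAO basis, by charge the IAO charge, at B3LYP-D3(BJ)/ma-def2-SVP (with p functions on hydrogen). The two carbons of the breaking bond begin with 0.51 e on C3 at the reactant end of the path and 0.02 e on C10. At the transition state they carry 0.61 e on C3 at the transition state and -0.05 e on C10.

Read off the drawing, C3-C10 breaks, O8-C3 rises to a double bond, C10-N2 rises to a double bond and N2-O1 drops to a single bond. How far have these bonds come at the saddle point? The breaking bond stands as C3-C10 with a bond order of 0.24. C3-C10 has covered 72% of the way to its product bond order. Around C3 the transition state has O8-C3 with a bond order of 1.78 and C3-O9 with a bond order of 1.78. Around N2 the transition state has C10-N2 with a bond order of 1.25, N2-O1 with a bond order of 1.27 and N2-O6 with a bond order of 1.26. The blind forecast that the transition state would be central does not hold: the saddle point is late.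

That leaves the energies. Energies are given in electronic energy at ωB97M-V/def2-TZVP//B3LYP-D3(BJ)/ma-def2-SVP (with p functions on hydrogen) in a conductor-like polarizable continuum model of water and a barrier is counted from the minimum at the reactant end of the path, unless something else is named; the geometries were optimised in that medium too. Between the two ends, the step comes with a 6.7 kcal/mol reaction energy at ωB97M-V/def2-TZVP//B3LYP-D3(BJ)/ma-def2-SVP (with p functions on hydrogen) in a conductor-like polarizable continuum model of water, in electronic energy, between the minima at the two ends of the path. The climb itself comes out as a 14.5 kcal/mol barrier at ωB97M-V/def2-TZVP//B3LYP-D3(BJ)/ma-def2-SVP (with p functions on hydrogen) in a conductor-like polarizable continuum model of water, in electronic energy, above the minimum at the reactant end of the path. The blind forecast of 22.0 kcal/mol for the barrier in electronic energy above the minimum at the reactant end of the path at ωB97M-V/def2-TZVP//B3LYP-D3(BJ)/ma-def2-SVP (with p functions on hydrogen) in a conductor-like polarizable continuum model of water came out 7.5 kcal/mol too high.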